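`CC[N:5]=[C:6]=[N:4]CC.C[C:2](=[O:3])[OH:9]`

Ethyl groups sit on both N4 and N5 of the carbodiimide `CC[N:5]=[C:6]=[N:4]CC`, and C6 between them carries no other group, just its two double bonds to nitrogen. In acetic acid, `C[C:2](=[O:3])[OH:9]`, a methyl group sits on C2, which has a double bond to O3 and a single bond to O9, and O9 carries H9. The product side is `CC[NH:5]/[C:6](=[N:4]/CC)[O:3][C:2](C)=[O:9]`. As drawn, from left to right, this step is an addition of a carboxylic acid to a carbodiimide over a ring of six, giving the O-acylisourea. Start with H9: O9-H9 breaks and N5-H9 forms, H9 passing from O9 to N5. The other new bond is C6-O3, joining the carbonyl oxygen of the acid to the carbodiimide carbon. N5-C6 drops to a single bond. Note for later: the two acid oxygens trade roles. O3-C2 drops to a single bond and C2-O9 rises to a double bond, so O9 is the carbonyl oxygen of the product. In the product C6 has three neighbours, all heteroatoms: O3, N5 and N4. N5 there bears its ethyl group and the former H9. A solvent model enters by single points alone, on the geometries optimised in the gas phase; the level is B3LYP-D3(BJ)/def2-SVP throughout, and the kind of energy is electronic; the zero of every barrier is the separated molecules. From a conductor-like polarizable continuum model of acetonitrile to the SMD (solvation model based on density) continuum model of acetonitrile this step's barrier goes from 3.1 kcal/mol to 4.2 kcal/mol; the shift with the change of model is +1.1 kcal/mol. Taking the 47 counted steps of the class together, this change of model moves the barrier by +0.9 kcal/mol in the median; +0.6 kcal/mol to +1.2 kcal/mol covers eight of ten steps; this step is one of the counted; it lies within that span. Should a further step of the class come up, to get the barrier in the SMD model of acetonitrile, add 0.9 kcal/mol to the one in the conductor-like model of acetonitrile, the margin being 0.3 kcal/mol (so far does the span reach from its median); no error of a continuum model is in that margin, only the spread of the shift. Carried out on this step, the rule gives 3.1 kcal/mol plus 0.9 kcal/mol, that is 4.0 kcal/mol; the barrier computed in the SMD model of acetonitrile is 4.2 kcal/mol, so that 0.2 kcal/mol lies between the two, inside the margin; had nothing been added, 1.1 kcal/mol would lie between the two. On the same geometries the more reliable ωB97M-V/def2-TZVP puts this step's gas-phase barrier 6.5 kcal/mol higher than B3LYP-D3(BJ)/def2-SVP does.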